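Start, as always, with the bookkeeping. In `CS[C:1](=[S:6])[O:4][CH2:3][CH2:5]C#N` a new bond, H5-S6, forms. Two bonds go: H5-C5 breaks and C3-O4 breaks. The drawn structures also show that C5-C3 rises to a double bond, O4-C1 rises to a double bond, and C1-S6 drops to a single bond. Count the reacting atoms and you find a ring of six. The products are `CSC(=O)S` and `C=CC#N`.

Which groups sit nearby? C5 bears a cyano group, and C1 bears a methylthio group.

What would you expect from the structures alone? A forecaster reasoned that the cyano group should make H5 more acidic and should stabilise negative character developing on C5, and that the methylthio group should help the thione sulfur to accept the hydrogen. Both effects, the forecaster thought, should bring the barrier below that of an unactivated analogue. The hydrogen was expected roughly midway between carbon and sulfur, and the acidified hydrogen should leave its carbon somewhat further advanced than its bond to sulfur is made.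

Now look at the saddle point. At this level the geometry shows H5-S6 at 1.66 Å and H5-C5 at 1.36 Å and C3-O4 at 1.91 Å at the transition state. On the distance to sulfur, the forecast of 1.62 Å for H5-S6 came out 0.04 Å too short, which counts as a hit. On the distance to carbon, the forecast of 1.42 Å for H5-C5 came out 0.06 Å too long, which counts as a hit.

How far has each bond come? H5-C5 has come 51% of the way from its reactant to its product Wiberg bond order, and H5-S6 has come 47% of the way from its reactant to its product Wiberg bond order. For the third bond, C3-O4 has come 53% of the way from its reactant to its product Wiberg bond order. On the progress of the transfer, the blind forecast that H5-C5 would be further along than H5-S6 at the transition state does not hold: at the transition state H5-C5 and H5-S6 are about equally far along.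

Does negative charge pile up on carbon? The calculation gives C5 carrying an IAO charge of -0.29 e at the reactant end of the path and C5 carrying an IAO charge of -0.32 e at the transition state.

Only now the energy. With B3LYP-D3(BJ)/def2-SVP in the gas phase, the calculation gives a barrier of 39.3 kcal/mol in electronic energy above the minimum at the reactant end of the path. The step ends at a reaction energy of 6.2 kcal/mol in electronic energy. As for the height of the climb, the forecast of 31.0 kcal/mol for the barrier in electronic energy came out 8.3 kcal/mol too low.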